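`C=C[C:4]#[N+:9][O-:3].CC(C)N(C)[C:8]#[N:2]>>C=C[c:4]1[n:9][o:3][c:8](N(C)C(C)C)[n:2]1`

`C=C[C:4]#[N+:9][O-:3].CCN(C)[C:8]#[N:2]>>C=C[c:4]1[n:9][o:3][c:8](N(C)CC)[n:2]1`

One class holds both reactions shown: taken from left to right as drawn, either one is a 1,3-dipolar cycloaddition of a nitrile oxide to a cyano group.

Single change between the two drawings: the isopropyl member has an isopropyl group where the ethyl member has an ethyl group. Left-hand side, in each member: two separate molecules. One is the nitrile oxide, with a vinyl group on C4, a triple bond C4-N9, and O3 on N9, formal plus on N9 and formal minus on O3. The other is the partner with the cyano group, C8 triple-bonded to N2, with C8 attached to an amine nitrogen that carries a methyl group and the changed group. Right-hand side, in each member: one molecule, a five-membered ring running C4, N9, O3, C8, N2, with the formal charges gone. Two bonds form: C4-N2 and O3-C8. Nothing breaks outright: C4-N9 and N2-C8, drawn triple on the left, stand as ring bonds on the right. Now the place of the changed group. It sits on neither C8 nor N2. The amine nitrogen stands between it and C8, on the left-hand side as a substituent of the cyano carbon, and on the right-hand side as a substituent of the ring at C8.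

Only the level changes; the reaction energies stay electronic and in the gas phase; one definition serves both members: right-hand side less left-hand side, taken between the separate, relaxed molecules of the two sides; the same structures, those optimised at B3LYP-D3(BJ)/def2-SVP, are used at both levels; lower means further towards the negative; at 1.0 kcal/mol or less apart, two reaction energies are too close to call.

At B3LYP-D3(BJ)/def2-SVP the isopropyl member shows a reaction energy of -63.6 kcal/mol, the ethyl member one of -64.9 kcal/mol; the two differ by 1.3 kcal/mol, with the ethyl member the lower.

Taken at ωB97M-V/def2-TZVP, the reaction energy is -68.3 kcal/mol in the isopropyl member's case and -69.9 kcal/mol in the ethyl member's, so that the ethyl member lies 1.6 kcal/mol lower.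

On paper, the ethyl member's reaction forwards and the isopropyl member's backwards add up to an exchange, whose energy is the ethyl member's reaction energy less the isopropyl member's.

Putting ωB97M-V/def2-TZVP in place of B3LYP-D3(BJ)/def2-SVP shifts the isopropyl member's reaction energy by -4.7 kcal/mol and the ethyl member's by -5.0 kcal/mol; that takes the difference from -1.3 kcal/mol to -1.6 kcal/mol: a change of 0.3 kcal/mol.

For this class the count runs over 60 pairs, which draw on 45 reactions: signs aside, the median is 4.6 kcal/mol for a reaction energy's shift and 0.6 kcal/mol for a difference's change, and 1.3 kcal/mol bounds the change in eight pairs out of ten; ranking is possible at B3LYP-D3(BJ)/def2-SVP for 39 pairs: at ωB97M-V/def2-TZVP the ranking comes out the same in 39, opposite in none, too close to call in none; this pair is part of that count.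

Looking ahead to the next pair of this class, carry the difference at B3LYP-D3(BJ)/def2-SVP over unchanged; eight times out of ten the difference at ωB97M-V/def2-TZVP lies within 1.3 kcal/mol of that; in 39 of the 39 ranked pairs the lower member stays the same; the 0.6 kcal/mol of a difference compares with 4.6 kcal/mol for a reaction energy on its own: at least double; whether either level is right in itself, these counts do not say.

The rule, applied to this pair, misses by 0.3 kcal/mol, within the 1.3 kcal/mol allowed; at B3LYP-D3(BJ)/def2-SVP as at ωB97M-V/def2-TZVP, the lower reaction energy belongs to the ethyl member.

How often such an estimate holds was counted on some computed cases of the class; for further cases it may hold less often.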